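The bonds to be broken and the bonds that change their order can be read from the labelled reaction `C[C@H:1]1[C:7](=[O:3])[CH2:5][CH:6]=[C:9]1C(F)(F)F>>C/[CH:1]=[C:9](\C(F)(F)F)[CH:6]=[CH2:5].[C-:7]#[O+:3]`. The step drawn here, read from left to right, is a cheletropic loss of carbon monoxide from a cyclic ketone to a diene.

The reactant `C[C@H:1]1[C:7](=[O:3])[CH2:5][CH:6]=[C:9]1C(F)(F)F` is a five-membered cyclic ketone, and its ring runs through C1, C7, C5, C6 and C9. C7 is the carbonyl carbon: it carries O3 by a double bond, and its two ring neighbours are C1 and C5. C1 is a stereocentre that bears one hydrogen and a methyl group and is bonded to C7 and C9. C5 is a methylene group between C7 and C6. C6 bears one hydrogen and is joined to C9 by the carbon-carbon double bond of the ring. C9 carries the trifluoromethyl group and links the ring back to C1. The two carbon substituents therefore stand on neighbouring ring atoms, C1 and C9.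

Two bonds break, C1-C7 and C5-C7, and both of them belong to C7, which departs from the ring with O3 attached. C7-O3 rises to a triple bond. C1-C9 rises to a double bond, C6-C5 rises to a double bond, and C9-C6 drops to a single bond. No pair of atoms that is unbonded in the reactant becomes bonded in the product. The organic product `[CH2:5]=[CH:6]/[C:9](=[CH:1]/C)C(F)(F)F` is an open-chain diene, and its partner is carbon monoxide, `[C-]#[O+]`. In the diene, C1 is an alkene carbon with its hydrogen and methyl group and is no longer a stereocentre, C5 is a methylene end, and the methyl and trifluoromethyl groups stand on the same side of the C1-C9 double bond as drawn.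

B3LYP-D3(BJ)/def2-SVP for energies, geometries and harmonic frequencies alike, an ideal gas at 298.15 K and 1 atm; in this class one molecule passes through the saddle point, and barriers count from the reactant at its lowest located minimum. A Gibbs free energy of activation adds to the electronic barrier the changes in zero-point energy, thermal enthalpy and, times minus the temperature, entropy. 52.1 kcal/mol in electronic energy, 49.2 kcal/mol in free energy: a correction of -2.9 kcal/mol. One molecule keeps its translation and nearly all its rotation: the entropy term alone comes to -0.8 kcal/mol. Four in five of 383 counted reactions of the class show a correction from -3.6 kcal/mol to -2.4 kcal/mol, median -3.0 kcal/mol; here it lies inside that range. Taking 3.0 kcal/mol off the electronic barrier of each of these reactions gave the one in free energy to within 0.6 kcal/mol in at least four cases in five: the margin to keep. Here: 52.1 kcal/mol less 3.0 kcal/mol leaves 49.1 kcal/mol, against 49.2 kcal/mol computed: 0.1 kcal/mol apart, inside the margin.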